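`CC(=O)/[CH:9]=[N+:5](/C)[O-:6].c1coc([C:7]#[N:2])n1>>CC(=O)[C@@H:9]1[N:5](C)[O:6][C:7](c2ncco2)=[N:2]1`

`CC(=O)/[CH:9]=[N+:5](/C)[O-:6].COC[C:7]#[N:2]>>COC[C:7]1=[N:2][C@@H:9](C(C)=O)[N:5](C)[O:6]1`

Taken from left to right as drawn, the one reaction is a 1,3-dipolar cycloaddition of a nitrone to a cyano group and so is the other.

Apart from the configuration drawn at C9 in the products, which is arbitrary as each reaction gives both enantiomers, only one thing differs between the two drawings: the group on C7, an oxazol-2-yl ring in the oxazol-2-yl member and a methoxymethyl group in the methoxymethyl member. The ring is bonded to C7 through its carbon between the ring oxygen and the ring nitrogen, the methoxymethyl group through its methylene carbon. On the left-hand side of each reaction stand two molecules. One is the same in both members: the nitrone, with C9 double-bonded to N5, an acetyl group and a hydrogen on C9, a methyl group on N5, and O6 on N5, where O6 carries a negative charge and N5 a positive one. The other holds the cyano group, C7 triple-bonded to N2. On the right-hand side stands one molecule, a five-membered ring of C9, N5, O6, C7 and N2. It has two bonds that the left-hand side lacks: C9-N2 and O6-C7. No bond is gone outright: C9-N5 drops to a single bond, N2-C7 drops to a double bond, and the two formal charges are gone. The changed group sits directly on C7 on both sides: on the left on the carbon of the cyano group, on the right on the ring carbon between O6 and N2, an atom whose bonds change.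

Both reaction energies are defined alike: the difference between the separate, relaxed molecules of the two sides, with the left-hand side subtracted; a difference of 1.0 kcal/mol or less is too close to call; above that, the lower reaction energy is the more negative or less positive one; the same structures, those optimised at B3LYP-D3(BJ)/def2-SVP, are used at both levels; the reaction energies compared are electronic ones, for the gas phase.

At B3LYP-D3(BJ)/def2-SVP the oxazol-2-yl member shows a reaction energy of -24.1 kcal/mol, the methoxymethyl member one of -23.0 kcal/mol; the difference comes to 1.1 kcal/mol, and the lower value belongs to the oxazol-2-yl member.

Taken at ωB97M-V/def2-TZVP, the reaction energy is -28.4 kcal/mol in the oxazol-2-yl member's case and -26.2 kcal/mol in the methoxymethyl member's, so that the oxazol-2-yl member lies 2.2 kcal/mol lower.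

Run the methoxymethyl member's reaction forwards and the oxazol-2-yl member's backwards, on paper: the energy of that exchange is the methoxymethyl member's reaction energy less the oxazol-2-yl member's.

As the level changes, the oxazol-2-yl member's reaction energy shifts by -4.3 kcal/mol, the methoxymethyl member's by -3.2 kcal/mol; with its sign, the difference is +1.1 kcal/mol before and +2.2 kcal/mol after the change, 1.1 kcal/mol apart.

In this class, where 48 pairs of 43 reactions are counted, a pair's difference changes by a median of 1.0 kcal/mol, against 1.4 kcal/mol for a reaction energy alone, both as sizes; in eight pairs out of ten the change is 1.6 kcal/mol or less; a lower member is named at B3LYP-D3(BJ)/def2-SVP in 27 pairs; at ωB97M-V/def2-TZVP that member stays lower in 25, gives way in none, and the call is too close in 2; this pair is part of that count.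

Given a further pair from this class, take the difference as it stands at B3LYP-D3(BJ)/def2-SVP and use that value at ωB97M-V/def2-TZVP: eight pairs out of ten stay within 1.6 kcal/mol; in 25 of the 27 ranked pairs the lower member stays the same; one reaction energy alone shifts by 1.4 kcal/mol in the median, more than the 1.0 kcal/mol of a difference but short of double; whether either level is right in itself, these counts do not say.

Carried over unchanged, this pair's difference would be off by 1.1 kcal/mol, within the 1.6 kcal/mol allowed; at B3LYP-D3(BJ)/def2-SVP as at ωB97M-V/def2-TZVP, the lower reaction energy belongs to the oxazol-2-yl member.

How often such an estimate holds was counted on some computed cases of the class; for further cases it may hold less often.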